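On seeing the enol `C=C(C)C(=C)O` beside the alcohol `CCO`, the forecaster thought of a relay, in which the enol would hand one hydrogen to the alcohol and take another one back. What do the drawn structures themselves say? The labelled reaction is `C=C(C)[C:1]([OH:6])=[CH2:10].[CH3:3][CH2:4][OH:8]>>[CH2:3]=[CH2:4].C=C(C)[C:1](=[O:6])[CH3:10].[OH2:8]`. Two bonds form, H3-C10 and O8-H6. Three bonds break, C3-H3, C4-O8 and O6-H6. The reacting atoms form a ring of eight atoms at the transition state. The products are `C=C`, `C=C(C)C(C)=O` and `O`.

How high should the barrier be? The forecaster reasoned that the enol oxygen would give up its hydrogen readily and that C10 would accept one readily, so that the two shifts should reinforce one another. It reasoned that the new carbonyl group would return roughly what the loss of water from the alcohol consumes. The cost was expected to lie in breaking a carbon-oxygen bond and a carbon-hydrogen bond at once, in a ring that should be demanding to arrange. The forecaster argued that the cleavage of C4-O8 would carry charge separation. It thought the relay would spread the bond changes, and it expected a barrier below that of a plain four-centre loss of water.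

Where should the saddle point lie between the two sides? The forecaster reasoned that the two sides would be close in energy and that all bond changes would be coupled, so the transition state should be central. H3 was then expected to sit between C3 and C10 with both of its bonds stretched. The forecaster judged that the bond to C3 would be the shorter of the two, since it thought that a hydrogen shift between carbons from a weakly acidic site would be less advanced than the shift between the oxygens.

The RGD1 data set gives the saddle point and the energies: electronic energies at B3LYP-D3/TZVP in the gas phase, each side as the set optimised it, each molecule on its own. Ours, on the set's geometries, are the bond orders (Wiberg, IAO basis) and the IAO charges, at B3LYP-D3(BJ)/def2-SVP. The set assigned the saddle point to this reaction with a trained classifier, and it reports no path followed from it at a DFT level.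

What has to be known about H3? Its distance to each carbon at the saddle point. The optimised structure has H3-C10 at 1.60 Å at the transition state. On that forming bond: the forecast of 1.45 Å for H3-C10 was 0.15 Å too short, which counts as a hit. The other side of the same hydrogen is C3-H3 at 1.26 Å. The forecast of 1.35 Å for C3-H3 was 0.09 Å too long, which counts as a hit.

What of the three remaining bonds in the ring? The same structure shows O8-H6 at 1.07 Å, O6-H6 at 1.40 Å and C4-O8 at 1.98 Å.

Distances alone do not say how far a bond has changed, and the bond orders are the next thing to ask for. For the hydrogen between the carbons, H3-C10 has made 31% of its change in bond order, and C3-H3 has made 39% of its change in bond order. For the hydrogen between the oxygens, O8-H6 has made 67% of its change in bond order, and O6-H6 has made 67% of its change in bond order. For the bond that releases water, C4-O8 has made 59% of its change in bond order. Comparing the two hydrogens' new bonds, at the transition state, O8-H6 is further along than H3-C10. Among the breaking bonds, at the transition state, C3-H3 is less advanced than C4-O8. The bonds that only change their order show a bond order of 1.33 for C4-C3 at the transition state, a bond order of 1.43 for C1-O6 and a bond order of 1.36 for C1-C10. Over the five bonds that form or break, the several forming and breaking bonds have made 53% of their change in bond order on average. As to where the saddle point stands between the two sides, the blind forecast that the transition state would be central holds: the saddle point is central.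

How do the two sides compare in energy? The data set reports a reaction energy of 0.6 kcal/mol. For the way back it has a reverse barrier of 42.3 kcal/mol above the separate products. One question remains, the height of the forward climb. The calculation gives a barrier of 42.9 kcal/mol above the separate reactants. Against that number, the blind forecast of 48.0 kcal/mol for the barrier was 5.1 kcal/mol too high. A second calculation, at the more reliable ωB97M-V/def2-TZVP//B3LYP-D3(BJ)/def2-SVP and with each molecule at its lowest located minimum, gives this step a forward barrier of 54.6 kcal/mol and a reaction energy of +5.2 kcal/mol.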